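In `C[N+:2](=[CH2:9])[CH2-:5].C[C:3]#[C:8]c1ncco1>>C[N:2]1[CH2:9][C:3](C)=[C:8](c2ncco2)[CH2:5]1`, N2 carries a methyl group and stands between two methylene ends, C9 and C5, while the alkyne has a methyl group on C3 and an oxazole ring on C8. C9-C3 and C5-C8 are the new bonds, so a five-membered ring closes around N2. N2-C9 drops to a single bond, and the C3-C8 link, drawn triple on the left, stands double on the right. The step drawn here, read from left to right, is a 1,3-dipolar cycloaddition of an azomethine ylide to an alkyne. The saddle point and the minima on both sides were optimised at B3LYP-D3(BJ)/def2-SVP in the gas phase, and each further level here is a single point on those structures. How high does the saddle point stand above the complex of the two partners, how much energy separates the two ends of the path, and by how much do those numbers differ between levels? Unless something else is named, barriers are counted from the complex of the two partners and given in electronic energy, in the gas phase, at B3LYP-D3(BJ)/def2-SVP. The calculation gives a barrier of 3.7 kcal/mol in electronic energy above the complex of the two partners at B3LYP-D3(BJ)/def2-SVP in the gas phase. For the path from end to end, it has a reaction energy that comes to -80.8 kcal/mol in electronic energy between the minima at the two ends of the path at B3LYP-D3(BJ)/def2-SVP in the gas phase. Next comes B3LYP-D3(BJ)/6-31G(d), which pairs the same functional with another basis set. Single-point energies on the optimised structures yield a barrier of 2.5 kcal/mol in electronic energy above the complex of the two partners at B3LYP-D3(BJ)/6-31G(d)//B3LYP-D3(BJ)/def2-SVP in the gas phase. Going from B3LYP-D3(BJ)/def2-SVP to B3LYP-D3(BJ)/6-31G(d)//B3LYP-D3(BJ)/def2-SVP, in electronic energy in the gas phase, lowers the barrier, counted from the complex of the two partners, by 1.2 kcal/mol. Between the ends of the path, the figure is a reaction energy that comes to -84.0 kcal/mol in electronic energy between the minima at the two ends of the path at B3LYP-D3(BJ)/6-31G(d)//B3LYP-D3(BJ)/def2-SVP in the gas phase. The remaining level is ωB97X-D/def2-TZVP, with another functional and another basis set. On those structures the calculation arrives at a barrier of 5.6 kcal/mol in electronic energy above the complex of the two partners at ωB97X-D/def2-TZVP//B3LYP-D3(BJ)/def2-SVP in the gas phase. Going from B3LYP-D3(BJ)/def2-SVP to ωB97X-D/def2-TZVP//B3LYP-D3(BJ)/def2-SVP, in electronic energy in the gas phase, raises the barrier, counted from the complex of the two partners, by 1.9 kcal/mol. For the two ends of the path, there stands a reaction energy that comes to -84.0 kcal/mol in electronic energy between the minima at the two ends of the path at ωB97X-D/def2-TZVP//B3LYP-D3(BJ)/def2-SVP in the gas phase.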